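Question: for the step `c1csc([C:9]#[N+:8][O-:4])c1.C[C:6]1=[CH:3]CCC1=O>>C[C@:6]12C(=O)CC[C@H:3]1[O:4][N:8]=[C:9]2c1cccs1`, how high is the barrier, and how far does that number differ from level to level?

Answer: In `[O-:4][N+:8]#[C:9]c1cccs1` a thiophene ring sits on C9, bound through the ring carbon next to sulfur. C9 is joined to N8, and N8 to O4; N8 carries a formal positive charge and O4 a formal negative one. In `C[C:6]1=[CH:3]CCC1=O` the double bond C6-C3 lies inside a five-membered ring. C6 bears a methyl group and is bonded directly to the ketone carbon, whereas C3 bears one hydrogen and is bonded to a ring methylene.

The step drawn here, read from left to right, is a 1,3-dipolar cycloaddition of a nitrile oxide to an alkene.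

Two bonds form, C9-C6 and O4-C3. C6-C3 drops to a single bond, and C9-N8, drawn triple on the left, is drawn double in `C[C@:6]12C(=O)CC[C@H:3]1[O:4][N:8]=[C:9]2c1cccs1`. The product has a new five-membered ring made of C9, N8, O4, C3 and C6, fused to the original carbocycle at C6-C3. C6 now carries four carbon substituents.

At the saddle point the reacting atoms form a ring of five atoms. The saddle point and the minima on both sides were optimised at B3LYP-D3(BJ)/def2-SVP in the gas phase. How high does the saddle point stand at that level? What do single points on those structures give at the other levels? And what energy separates the two sides of the step?

For the numbers here, unless the sentence names something else, read every energy as electronic energy at B3LYP-D3(BJ)/def2-SVP in the gas phase and every barrier as measured from the separated molecules. The optimised structures carry a 6.5 kcal/mol barrier in electronic energy above the separated molecules at B3LYP-D3(BJ)/def2-SVP in the gas phase. Single points on them come next, and the first of these yields a 10.0 kcal/mol barrier in electronic energy above the separated molecules at B3LYP-D3(BJ)/def2-TZVP//B3LYP-D3(BJ)/def2-SVP in the gas phase. The second yields an 11.5 kcal/mol barrier in electronic energy above the separated molecules at M06-2X/6-311+G(d,p)//B3LYP-D3(BJ)/def2-SVP in the gas phase.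

Now the two ends of the step. The optimised minima give a reaction energy that comes to -39.1 kcal/mol in electronic energy between the separate, relaxed molecules of the two sides at B3LYP-D3(BJ)/def2-SVP in the gas phase. The first single point brings a reaction energy that comes to -33.6 kcal/mol in electronic energy between the separate, relaxed molecules of the two sides at B3LYP-D3(BJ)/def2-TZVP//B3LYP-D3(BJ)/def2-SVP in the gas phase. The second brings a reaction energy that comes to -45.1 kcal/mol in electronic energy between the separate, relaxed molecules of the two sides at M06-2X/6-311+G(d,p)//B3LYP-D3(BJ)/def2-SVP in the gas phase.

What separates each single-point barrier from the barrier at the level of the geometry? For the first single point, in electronic energy in the gas phase, the change from B3LYP-D3(BJ)/def2-SVP to B3LYP-D3(BJ)/def2-TZVP//B3LYP-D3(BJ)/def2-SVP raises the barrier, counted from the separated molecules, by 3.5 kcal/mol. For the second, in electronic energy in the gas phase, the change from B3LYP-D3(BJ)/def2-SVP to M06-2X/6-311+G(d,p)//B3LYP-D3(BJ)/def2-SVP raises the barrier, counted from the separated molecules, by 5.0 kcal/mol.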